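The bonds to be made and broken can be read from the labels in `CCC[C:4]#[N+:9][S-:2].CS[C:6](C)=[CH2:5]>>CCC[C:4]1=[N:9][S:2][C@@:6](C)(SC)[CH2:5]1`. As drawn, from left to right, this step is a 1,3-dipolar cycloaddition of a nitrile sulfide to an alkene. Two bonds form, C4-C5 and S2-C6, and none breaks outright. C5-C6 drops to a single bond, and C4-N9, drawn triple in the nitrile sulfide, is drawn double in the product. The nitrile sulfide `CCC[C:4]#[N+:9][S-:2]` is a chain of three atoms: C4, N9 and S2. C4 carries a propyl group, N9 has the formal plus charge and S2 the formal minus charge. S2 stands at the open end of the chain, with N9 as its one neighbour. The alkene `[CH2:5]=[C:6](C)SC` has two different ends. C5 is a methylene end with two hydrogens. C6 carries a methyl group and a methylthio group, and the sulfur of that group takes part in none of the bond changes of this step. Each end of the chain meets one end of the alkene: C4 pairs with the methylene carbon C5, and S2 pairs with the substituted carbon C6. The product `CCC[C:4]1=[N:9][S:2][C@@:6](C)(SC)[CH2:5]1` has a new five-membered ring of C4, N9, S2, C6 and C5, and the formal charges are gone. C4 now bears the propyl group, N9 through a double bond, and C5. C6 now bears S2, C5, the methyl group and the methylthio group, and it is drawn as one configuration. Barriers from the separated molecules, in electronic energy, in the gas phase, on geometries optimised at B3LYP-D3(BJ)/def2-SVP. This step's barrier is 2.1 kcal/mol at B3LYP-D3(BJ)/def2-SVP and 5.4 kcal/mol at B3LYP-D3(BJ)/def2-TZVP: it moves by +3.3 kcal/mol. Of its class 453 steps are computed alike: for them that move has a median of +3.0 kcal/mol, and eight of ten lie between +2.2 kcal/mol and +4.1 kcal/mol: this step lies inside that span. The barrier at B3LYP-D3(BJ)/def2-SVP with the class's median added came within 1.1 kcal/mol of the barrier at B3LYP-D3(BJ)/def2-TZVP in eight of ten or more of these steps: allow for as much on a next step of the class. Held against this step: the sum, 5.1 kcal/mol, lies 0.3 kcal/mol from the barrier at B3LYP-D3(BJ)/def2-TZVP, 5.4 kcal/mol: inside the allowance.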